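In `COC[C:1](=[CH2:8])[CH2:4][N:5]=[N+:2]=[N-:6]>>COC[C:1]([CH2:8][N:6]=[N+:2]=[N-:5])=[CH2:4]`, N6-C8 forms. In the same step, N5-C4 breaks. On the left, C4 is a methylene carbon bonded to N5 of the azide group, and C8 is a terminal methylene carbon joined to C1 by the double bond. On the right, C8 is the methylene carbon bonded to the azide group, now through N6, and C4 is the terminal one joined to C1 by the double bond. C4-C1 therefore rises to a double bond, and C1-C8 drops to a single bond. C1 stays bonded to both carbons and keeps its methoxymethyl group on both sides of the arrow. N2 stays bonded to N5 and N6 and carries the positive formal charge on both sides. The negative formal charge stands on N6 on the left and on N5 on the right. Read along the labels, the atoms run C8, C1, C4, N5, N2, N6, and the new bond joins the two ends of that row. The step drawn here, read from left to right, is a [3,3]-sigmatropic shift of an allylic azide (Winstein rearrangement). The molecules on the two sides of this step are the same, though atoms have changed places: the step is degenerate.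

For the path from the reactant end to the product end, what follows is electronic energy at B3LYP-D3(BJ)/def2-SVP in the gas phase, with each barrier counted from the minimum at the reactant end of the path, wherever nothing else is named. Throughout, by bond order is meant the Wiberg bond order in the IAO basis, by charge the IAO charge. The path has a single stage. The atoms to look at are N6 and C8 on one side and N5 and C4 on the other. 1% of the way along the stretch of the path in which the bonds change, the electronic energy at B3LYP-D3(BJ)/def2-SVP in the gas phase lies 8.7 kcal/mol above the minimum at the reactant end of the path; N6-C8 measures 2.68 Å (bond order 0.04), N5-C4 measures 1.53 Å (0.88). Where does the transition state lie? The transition state lies at 50% of the stretch of the path in which the bonds change. How high does the energy stand at that point? The step has a barrier of 25.5 kcal/mol at B3LYP-D3(BJ)/def2-SVP in the gas phase, in electronic energy, above the minimum at the reactant end of the path. The same climb comes out as a barrier of 28.1 kcal/mol at ωB97M-V/def2-TZVP//B3LYP-D3(BJ)/def2-SVP in the gas phase, in electronic energy, above the minimum at the reactant end of the path. What lengths and bond orders do N6-C8 and N5-C4 have at the transition state? 50% of the way along the stretch of the path in which the bonds change, the electronic energy at B3LYP-D3(BJ)/def2-SVP in the gas phase lies 25.5 kcal/mol above the minimum at the reactant end of the path; N6-C8 measures 2.07 Å (bond order 0.39), N5-C4 measures 2.09 Å (0.37). How far have these two bonds changed there, taken over both? The two forming and breaking bonds have made 51% of their change in bond order at the transition state, on average: by that measure (under 40% early, over 60% late) it is central; where it lies on the way, in per cent of the stretch, is another measure. Then the eye returns to N6 and C8, and to N5 and C4. 96% of the way along the stretch of the path in which the bonds change, the electronic energy at B3LYP-D3(BJ)/def2-SVP in the gas phase lies 10.7 kcal/mol above the minimum at the reactant end of the path; N6-C8 measures 1.54 Å (bond order 0.87), N5-C4 measures 2.64 Å (0.05). At 96% of that stretch the path is not yet at its end: the energy there lies 10.0 kcal/mol above the minimum at the product end of the path. The calculation gives a 0.7 kcal/mol reaction energy at B3LYP-D3(BJ)/def2-SVP in the gas phase, in electronic energy, between the minima at the two ends of the path.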